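Which bonds have to be made and broken? The atom labels in this drawing mark them: `CO[c:6]1[cH:2][cH:5]oc(=O)[cH:1]1.C[C:7]#[CH:3]>>CO[C:6]1=[CH:2][C@H:5]2OC(=O)[C@@H:1]1[CH:3]=[C:7]2C`. The step drawn here, read from left to right, is a Diels-Alder reaction of a 2-pyrone with an alkyne. The left side holds two molecules. One is the pyrone `CO[c:6]1[cH:2][cH:5]oc(=O)[cH:1]1`, a six-membered ring of five carbons and one oxygen, with a carbonyl group on a carbon next to that oxygen and a methoxy group on another ring carbon. The other is propyne, `[CH:3]#[C:7]C`, a three-carbon alkyne. In the pyrone, C1 carries a hydrogen and stands between the carbonyl carbon and C6, the carbon with the methoxy group. C5 carries a hydrogen and is bonded to the ring oxygen. In propyne, C3 is the end carbon with its hydrogen, and C7 is the inner carbon with the methyl group. The two new bonds are C1-C3 and C5-C7. No bond is broken outright. C1-C6 drops to a single bond, C2-C5 drops to a single bond, and C6-C2 rises to a double bond. The triple bond C3-C7 is a double bond on the right side. That side holds one molecule, the bicycle `CO[C:6]1=[CH:2][C@H:5]2OC(=O)[C@@H:1]1[CH:3]=[C:7]2C`, with C1 and C5 as its bridgeheads. Three two-atom bridges join them: C6 and C2, C3 and C7, and the ring oxygen with the carbonyl carbon. Reaction energies are differences between the separate, relaxed molecules of the two sides; one set of geometries, optimised at B3LYP-D3(BJ)/def2-SVP, serves both levels; the comparison is of electronic energies in the gas phase. This step's reaction energy is -33.8 kcal/mol at B3LYP-D3(BJ)/def2-SVP and -35.3 kcal/mol at ωB97M-V/def2-TZVP; the shift is -1.5 kcal/mol. In this class, with 389 steps counted, the shift has a median of -2.1 kcal/mol, eight of ten from -3.2 kcal/mol to -1.2 kcal/mol; among those counted, this step lies inside that span. On a further step of the class, take 2.1 kcal/mol off its reaction energy at B3LYP-D3(BJ)/def2-SVP to estimate the one at ωB97M-V/def2-TZVP, allowing 1.1 kcal/mol, that span's farthest reach from its median; what the margin covers is the shift's spread among the counted steps, not the error of either level. Applied to this step, the rule turns -33.8 kcal/mol into -35.9 kcal/mol (less 2.1 kcal/mol); the calculation at ωB97M-V/def2-TZVP has -35.3 kcal/mol; 0.6 kcal/mol apart, inside the margin.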